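How high is the barrier of the step `CC[C:9](C)=[C:4]=O.Fc1cc(F)cc([CH:1]=[O:8])c1>>CC[C@@:9]1(C)[C:4](=O)[O:8][C@H:1]1c1cc(F)cc(F)c1` at each level of theory applied to its saddle point?

The carbon-carbon bond C9-C1 and the carbon-oxygen bond C4-O8 have to form, while C9-C4 drops to a single bond and C1-O8 drops to a single bond. Two bonds form, and no bond breaks outright. C9 carries an ethyl group and a methyl group. C4 is the middle carbon of the ketene, double-bonded to C9 and to its own oxygen atom, and that oxygen remains on C4 as the carbonyl oxygen of the product. C1 carries a hydrogen atom and an aryl ring with two fluorine atoms, and O8 is the oxygen of its carbonyl group. As drawn, from left to right, this step is a [2+2] cycloaddition of a ketene with a carbonyl compound to a beta-lactone. The product ring holds four atoms, in the sequence C9, C4, O8, C1, and both C1 and C9 are stereocentres as drawn.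

The saddle point and the minima on both sides were optimised at B3LYP-D3(BJ)/def2-SVP, and every other level named here is a single point on those geometries. Three things are open. What barrier does each of the other levels give? What reaction energy does each level give? And how far does each barrier lie from the one at the geometry's own level?

The level is B3LYP-D3(BJ)/def2-SVP in the gas phase and the energies are given in electronic energy, unless something else is named; a barrier is counted from the separated molecules. The starting number for this saddle point is a 20.0 kcal/mol barrier in electronic energy above the separated molecules at B3LYP-D3(BJ)/def2-SVP in the gas phase. The first single point yields a 23.7 kcal/mol barrier in electronic energy above the separated molecules at B3LYP-D3(BJ)/def2-TZVP//B3LYP-D3(BJ)/def2-SVP in the gas phase. A second yields a 27.9 kcal/mol barrier in electronic energy above the separated molecules at B3LYP/6-31G(d)//B3LYP-D3(BJ)/def2-SVP in the gas phase. The third single point in the calculation brings an 18.2 kcal/mol barrier in electronic energy above the separated molecules at PBE0-D3(BJ)/def2-SVP//B3LYP-D3(BJ)/def2-SVP in the gas phase. A fourth brings a 20.7 kcal/mol barrier in electronic energy above the separated molecules at PBE0-D3(BJ)/def2-TZVP//B3LYP-D3(BJ)/def2-SVP in the gas phase. The series closes with a 24.7 kcal/mol barrier in electronic energy above the separated molecules at ωB97M-V/def2-TZVP//B3LYP-D3(BJ)/def2-SVP in the gas phase.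

Now the two ends of the step, the separated ketene and carbonyl compound on one side and the four-membered ring on the other. The geometry's own level comes first, with a reaction energy in electronic energy between the separate, relaxed molecules of the two sides at B3LYP-D3(BJ)/def2-SVP in the gas phase that comes to -32.5 kcal/mol. The first single point on these minima yields a reaction energy in electronic energy between the separate, relaxed molecules of the two sides at B3LYP-D3(BJ)/def2-TZVP//B3LYP-D3(BJ)/def2-SVP in the gas phase that comes to -26.2 kcal/mol. The second yields a reaction energy in electronic energy between the separate, relaxed molecules of the two sides at B3LYP/6-31G(d)//B3LYP-D3(BJ)/def2-SVP in the gas phase that comes to -24.8 kcal/mol. The third gives a reaction energy in electronic energy between the separate, relaxed molecules of the two sides at PBE0-D3(BJ)/def2-SVP//B3LYP-D3(BJ)/def2-SVP in the gas phase that comes to -40.8 kcal/mol. The fourth gives a reaction energy in electronic energy between the separate, relaxed molecules of the two sides at PBE0-D3(BJ)/def2-TZVP//B3LYP-D3(BJ)/def2-SVP in the gas phase that comes to -35.9 kcal/mol. The series ends with a reaction energy in electronic energy between the separate, relaxed molecules of the two sides at ωB97M-V/def2-TZVP//B3LYP-D3(BJ)/def2-SVP in the gas phase that comes to -34.7 kcal/mol.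

That leaves the last question, the distance of each barrier from the starting number, taken in the same sequence. To begin, going from B3LYP-D3(BJ)/def2-SVP to B3LYP-D3(BJ)/def2-TZVP//B3LYP-D3(BJ)/def2-SVP, in electronic energy in the gas phase, raises the barrier, counted from the separated molecules, by 3.7 kcal/mol. Second, going from B3LYP-D3(BJ)/def2-SVP to B3LYP/6-31G(d)//B3LYP-D3(BJ)/def2-SVP, in electronic energy in the gas phase, raises the barrier, counted from the separated molecules, by 7.9 kcal/mol. Third, going from B3LYP-D3(BJ)/def2-SVP to PBE0-D3(BJ)/def2-SVP//B3LYP-D3(BJ)/def2-SVP, in electronic energy in the gas phase, lowers the barrier, counted from the separated molecules, by 1.8 kcal/mol. Fourth, going from B3LYP-D3(BJ)/def2-SVP to PBE0-D3(BJ)/def2-TZVP//B3LYP-D3(BJ)/def2-SVP, in electronic energy in the gas phase, moves the barrier, counted from the separated molecules, by 0.8 kcal/mol, which counts as about the same. Finally, going from B3LYP-D3(BJ)/def2-SVP to ωB97M-V/def2-TZVP//B3LYP-D3(BJ)/def2-SVP, in electronic energy in the gas phase, raises the barrier, counted from the separated molecules, by 4.8 kcal/mol.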